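How high is the barrier of this step, and how much does that number differ from one level of theory to another?

Let us begin with the ring of atoms in which the bonds change, and read it from the reaction as drawn: `C/[CH:2]=[CH:6]\[CH:1]=[CH2:8].CCC/[CH:4]=[N:7]/C>>CCC[C@H:4]1[CH2:8][CH:1]=[CH:6][C@@H:2](C)[N:7]1C`. Walk round it. C2, C6, C1 and C8 belong to the diene `[CH2:8]=[CH:1]/[CH:6]=[CH:2]\C`, and C4 and N7 belong to the heterodienophile `CCC/[CH:4]=[N:7]/C`. C8 is the methylene end of the diene, and C2 is its other end, the one bearing the methyl group. C4 carries the propyl group, and N7 carries a methyl group.

At the saddle point these six reacting atoms make up the ring, and the transition state is exo, with propyl as the reference group. Two bonds form, C8-C4 and C2-N7. C4-N7 drops to a single bond, as do C8-C1 and C6-C2, while C1-C6 rises to a double bond. The product `CCC[C@H:4]1[CH2:8][CH:1]=[CH:6][C@@H:2](C)[N:7]1C` is a six-membered ring containing N7.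

The step drawn here, read from left to right, is a hetero-Diels-Alder reaction of a diene with a heterodienophile.

The saddle point and the minima on both sides were optimised at B3LYP-D3(BJ)/def2-SVP in gas phase, and every other level here is a single point on those structures. This leaves three questions. How high is the saddle point at the level of the optimisation? What do the other two levels give? And how far does each of them stand from the first?

For all that comes next, unless the sentence names something else, read every energy as electronic energy at B3LYP-D3(BJ)/def2-SVP in the gas phase and every barrier as measured from the separated molecules. The optimisation level itself yields a barrier of 23.7 kcal/mol at B3LYP-D3(BJ)/def2-SVP in the gas phase, in electronic energy, above the separated molecules. The first single point brings a barrier of 28.5 kcal/mol at M06-2X/def2-TZVP//B3LYP-D3(BJ)/def2-SVP in the gas phase, in electronic energy, above the separated molecules. The second single point brings a barrier of 29.2 kcal/mol at ωB97M-V/def2-TZVP//B3LYP-D3(BJ)/def2-SVP in the gas phase, in electronic energy, above the separated molecules.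

Now the product side of the step, in the same order. The optimisation level yields a reaction energy of -29.8 kcal/mol at B3LYP-D3(BJ)/def2-SVP in the gas phase, in electronic energy, between the separate, relaxed molecules of the two sides. The first single point brings a reaction energy of -30.6 kcal/mol at M06-2X/def2-TZVP//B3LYP-D3(BJ)/def2-SVP in the gas phase, in electronic energy, between the separate, relaxed molecules of the two sides. The second brings a reaction energy of -31.8 kcal/mol at ωB97M-V/def2-TZVP//B3LYP-D3(BJ)/def2-SVP in the gas phase, in electronic energy, between the separate, relaxed molecules of the two sides.

What remains is the distance of each single-point barrier from the barrier at the optimisation level. Take the levels in the same order again. Going from B3LYP-D3(BJ)/def2-SVP to M06-2X/def2-TZVP//B3LYP-D3(BJ)/def2-SVP, in electronic energy in the gas phase, raises the barrier, counted from the separated molecules, by 4.8 kcal/mol. Likewise, going from B3LYP-D3(BJ)/def2-SVP to ωB97M-V/def2-TZVP//B3LYP-D3(BJ)/def2-SVP, in electronic energy in the gas phase, raises the barrier, counted from the separated molecules, by 5.5 kcal/mol.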